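A: Read the groups off the drawing: `COc1cc(/[CH:3]=[CH:1]/C(=O)c2ccco2)ccc1Oc1nnnn1-c1ccccc1.o1[cH:6][cH:4][cH:5][cH:7]1>>COc1cc([C@@H:3]2[C@@H:1](C(=O)c3ccco3)[C@@H:7]3O[C@H:6]2[CH:4]=[CH:5]3)ccc1Oc1nnnn1-c1ccccc1`. In the substrate, the alkene carbon C3 carries the aryl ring, and C1 carries the carbonyl group of the ketone. On that ring the tetrazolyl ether oxygen stands para to the alkene and the methoxy group meta. A second furan ring sits on the carbonyl carbon, and none of its bonds is drawn as changing. In the furan that reacts, C6 and C7 are the two carbons bonded to the ring oxygen.

B: What has to change?

A: C3-C6 and C1-C7 are the new bonds between the partners. C3-C1 drops to a single bond, as do C6-C4 and C5-C7, and C4-C5 turns into a double bond.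

A: In kind, the step is a Diels-Alder reaction.

B: Do the two new bonds come equally far at the transition state, or is one of them shorter there? And how far have the old bonds changed?

A: C3-C6 at the transition state, 2.02 Å, is shorter than C1-C7, 2.17 Å. Charges and Wiberg bond orders are those of GFN2-xTB. The new bonds show a C3-C6 bond order of 0.43 at the saddle point and a C1-C7 bond order of 0.33. The alkene bond has a C3-C1 bond order of 1.35. The furan ring shows a C6-C4 bond order of 1.27, a C4-C5 bond order of 1.57 and a C5-C7 bond order of 1.30.

B: Which partner gives electrons?

A: The furan has given up electron density at the transition state, and the substrate has taken up electron density at the transition state.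

B: What do the new bonds measure in the product?

A: The optimised structure has a C3-C6 distance of 1.56 Å at the product end and a C1-C7 distance of 1.57 Å at the product end of the path.

B: How large is the barrier, and what is the reaction energy?

A: Barriers count from the separated molecules, as gas-phase electronic energy. The source of both geometries and energies is a neural network potential, OrbMol v2. The potential was built to copy ωB97M-V with def2-TZVPD. Geometries and energies both carry a correction from a small network trained on related steps at the potential's target DFT level. The step has a 17.1 kcal/mol barrier. It closes with a -11.4 kcal/mol reaction energy, between the separate, relaxed molecules of the two sides. The barrier rests on one starting conformer. The carbonyl group on the alkene lies under the diene (endo), and the other approach is not told here.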